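A forecaster at the start of this problem could see the two structures, the bonds that change, the level of theory, the medium and the question asked. It could see no energy, no distance and no bond order from the calculation. The reaction as drawn is `C[N:3]([SiH3:5])[C:2](c1ccc(F)cc1)=[O:1]>>C/[N:3]=[C:2](\c1ccc(F)cc1)[O:1][SiH3:5]`. As drawn, from left to right, this step is a 1,3-shift of a silyl group from nitrogen to oxygen.

In the left-hand structure N3 carries three groups: a methyl group, the silyl group with Si5, and C2. C2 bears the fluorinated phenyl ring and a double bond to O1. In the right-hand structure Si5 sits on O1, and N3 and C2 are joined by a double bond. The methyl group stays on N3 and the ring stays on C2 on both sides. The bond Si5-O1 forms and the bond Si5-N3 breaks, while N3-C2 gains double-bond character and C2-O1 drops to a single bond. The silyl group therefore changes places between the two ends of the chain formed by N3, C2 and O1.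

From these structures the forecaster pictured a bridged transition state with Si5 bonded to N3 and O1 at once. It reasoned that silicon would adopt a roughly trigonal bipyramidal hypervalent arrangement. The forecaster argued that silicon would expand its coordination readily, so such a bridge should cost less than it would for a carbon analogue. For the barrier, two effects should pull against each other: the hypervalent silicon should help, and the ring that must close should cost energy. The forecaster reasoned that silicon would lie roughly midway between the two heteroatoms. It reasoned that both partial bonds would be stretched past normal single bonds, and that the forming bond would be the shorter one. The forecaster expected a strong driving force from the new silicon-oxygen bond and from what it mistook for a gain in conjugation, though the starting amide is already conjugated over the same atoms. It judged that both bonds would be comparably developed and concluded that the transition state would be central.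

The calculation now takes over. In it, the path has a single stage. Where does the silyl group stand at the saddle point? The bond to nitrogen comes up for inspection at both ends of that question: the optimised reactant has Si5-N3 measuring 1.80 Å at the reactant end of the path, and the optimised saddle point has Si5-N3 measuring 2.01 Å at the transition state. The forecast of 2.05 Å for Si5-N3 was 0.04 Å too long, which counts as a hit. On the oxygen side, the same saddle point carries Si5-O1 measuring 1.92 Å. The forecast of 1.95 Å for Si5-O1 was 0.03 Å too long, which counts as a hit. The path ends with Si5-O1 measuring 1.72 Å at the product end of the path.

How much bonding is present at the saddle point? Here by bond order is meant the Wiberg bond order in the IAO basis, by charge the IAO charge, at B3LYP-D3(BJ)/def2-SVP. The two contacts to silicon appear as Si5-O1 with a bond order of 0.46 at the transition state and Si5-N3 with a bond order of 0.47. The unit that links them shows N3-C2 with a bond order of 1.52 and C2-O1 with a bond order of 1.26. Counted against the two ends of the path, Si5-O1 has made 60% of its change in bond order, and Si5-N3 has made 46% of its change in bond order. The two forming and breaking bonds have made 53% of their change in bond order on average. As for the position of the saddle point on the path, the blind forecast that the transition state would be central holds: the transition state is central.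

What happens to the charges on the three atoms involved? For silicon, the comparison runs from Si5 with a charge of 0.75 e at the reactant end of the path to Si5 with a charge of 0.79 e at the transition state. For the nitrogen atom it runs from N3 with a charge of -0.43 e at the reactant end of the path to N3 with a charge of -0.35 e at the transition state. For the oxygen atom it runs from O1 with a charge of -0.49 e at the reactant end of the path to O1 with a charge of -0.54 e at the transition state.

The question of energy remains, and here energies are given in electronic energy at M06-2X/def2-TZVP//B3LYP-D3(BJ)/def2-SVP in the gas phase, unless something else is named, and a barrier is counted from the reactant at its lowest located minimum. Between the two sides of the step stands a 2.0 kcal/mol reaction energy in electronic energy between the separate, relaxed molecules of the two sides at M06-2X/def2-TZVP//B3LYP-D3(BJ)/def2-SVP in the gas phase. At this level the step is slightly uphill, so the forecast of a strong driving force does not hold. The climb to the saddle point comes out as a barrier in electronic energy above the reactant at its lowest located minimum at M06-2X/def2-TZVP//B3LYP-D3(BJ)/def2-SVP in the gas phase that comes to 10.6 kcal/mol. The blind forecast of 24.0 kcal/mol for the barrier in electronic energy above the reactant at its lowest located minimum at M06-2X/def2-TZVP//B3LYP-D3(BJ)/def2-SVP in the gas phase was 13.4 kcal/mol too high.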